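`CC(C)(C)[C@@H:3]1[CH:7]=[CH:8][CH2:2][S:6]1(=O)=O`

Two bonds have to break: C3-S6 and C2-S6. C3-C7 rises to a double bond, C8-C2 rises to a double bond, and C7-C8 drops to a single bond. That is the whole change. Now the structures. The reactant `CC(C)(C)[C@@H:3]1[CH:7]=[CH:8][CH2:2][S:6]1(=O)=O` is a five-membered ring with sulfur in it, and the sulfur carries two oxygens. The tert-butyl group stands on C3. One molecule goes in. Two come out: the diene `C=C/C=C/C(C)(C)C` and sulfur dioxide, `O=S=O`.

How high is the saddle point between them? And when I say "the barrier", which number do I mean? I fix my terms before I quote anything. Energies are given in electronic energy at ωB97M-V/def2-TZVP//B3LYP-D3(BJ)/def2-SVP in the gas phase, unless something else is named, and a barrier is counted from the reactant at its lowest located minimum. On those terms, the step has a barrier of 31.0 kcal/mol in electronic energy above the reactant at its lowest located minimum at ωB97M-V/def2-TZVP//B3LYP-D3(BJ)/def2-SVP in the gas phase. I take that as my anchor.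

Now I go through the kinds of energy, one at a time. Zero-point energy is the vibrational energy that a molecule keeps even in its lowest vibrational state. What does it do to this barrier? Going from electronic energy to electronic energy with zero-point energy at B3LYP-D3(BJ)/def2-SVP in the gas phase lowers the barrier, counted from the reactant at its lowest located minimum, by 2.1 kcal/mol. I write down a barrier of 28.9 kcal/mol in electronic energy with zero-point energy above the reactant at its lowest located minimum at ωB97M-V/def2-TZVP//B3LYP-D3(BJ)/def2-SVP in the gas phase.

I move on to the next kind. The calculation places the step at a barrier of 29.4 kcal/mol in enthalpy above the reactant at its lowest located minimum at ωB97M-V/def2-TZVP//B3LYP-D3(BJ)/def2-SVP in the gas phase.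

Then free energy. I start with the harmonic treatment, and the computed value is a barrier of 27.6 kcal/mol in free energy (harmonic, 1 atm) above the reactant at its lowest located minimum at ωB97M-V/def2-TZVP//B3LYP-D3(BJ)/def2-SVP in the gas phase.

What about the low modes? Going from electronic energy to free energy (low modes after Grimme, 1 atm) at B3LYP-D3(BJ)/def2-SVP in the gas phase lowers the barrier, counted from the reactant at its lowest located minimum, by 3.0 kcal/mol. I note a barrier of 28.0 kcal/mol in free energy (low modes after Grimme, 1 atm) above the reactant at its lowest located minimum at ωB97M-V/def2-TZVP//B3LYP-D3(BJ)/def2-SVP in the gas phase.

One change remains among the kinds of energy: the standard state. I switch it and keep the Grimme treatment of the low modes. The step now has a barrier of 28.0 kcal/mol in free energy (low modes after Grimme, 1 M) above the reactant at its lowest located minimum at ωB97M-V/def2-TZVP//B3LYP-D3(BJ)/def2-SVP in the gas phase.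

Last question: from where do I count? Every number so far starts from the reactant at its lowest located minimum. The path of this step has a minimum at its reactant end, and that is a starting point of its own. Counted from there, I have a barrier of 31.0 kcal/mol in electronic energy above the minimum at the reactant end of the path at ωB97M-V/def2-TZVP//B3LYP-D3(BJ)/def2-SVP in the gas phase.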